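Which bonds have to be made and broken in `[CH:4]#[N+:6][NH-:9].[CH2:8]=[O:5]>>[CH:4]1=[N:6][NH:9][CH2:8][O:5]1`, and what do I allow for when I read its barrier?

Two bonds have to be made: C4-O5 and N9-C8. Of the bonds already there, C4-N6 drops to a double bond and O5-C8 drops to a single bond; each of these pairs of atoms stays joined. As drawn, from left to right, this step is a 1,3-dipolar cycloaddition of a nitrile imine to a carbonyl group.

Take the two molecules in turn. In `[CH:4]#[N+:6][NH-:9]` the three heavy atoms form an open chain. C4 stands at one end, bears one hydrogen and is joined by a triple bond to N6. N6 stands in the middle, carries a formal positive charge and is joined by a single bond to N9. N9 stands at the other end, bears one hydrogen and carries a formal negative charge, which leaves the molecule neutral as a whole. The partner `[CH2:8]=[O:5]` is formaldehyde: C8 bears two hydrogens and is joined by a double bond to O5. Hydrogen is all that sits at the reacting atoms, and neither molecule has any other substituent. The drawing also fixes the pairing: the carbonyl oxygen goes to the carbon end of the chain, and the carbonyl carbon goes to the nitrogen end.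

The product `[CH:4]1=[N:6][NH:9][CH2:8][O:5]1` has a new five-membered ring of C4, O5, C8, N9 and N6, and its formal charges are gone. C4 now bears its hydrogen, O5 and a double bond to N6, N9 bears its hydrogen and C8, and C8 is a methylene between N9 and O5.

Both barriers are electronic energies in the gas phase, counted from the separated molecules, on geometries from B3LYP-D3(BJ)/def2-SVP. Between B3LYP-D3(BJ)/def2-SVP and B3LYP-D3(BJ)/def2-TZVP this step's barrier moves by +1.6 kcal/mol: from 3.2 kcal/mol to 4.8 kcal/mol. Its class, 35 steps computed alike, has a median of +2.9 kcal/mol for that change, with eight of ten from +2.4 kcal/mol to +4.7 kcal/mol: this step lies under the lower end of that span. The barrier at B3LYP-D3(BJ)/def2-SVP with the class's median added came within 1.8 kcal/mol of the barrier at B3LYP-D3(BJ)/def2-TZVP in eight of ten or more of these steps: allow for as much on a next step of the class. For this step too the sum came within the allowance: 6.1 kcal/mol, 1.3 kcal/mol from its barrier at B3LYP-D3(BJ)/def2-TZVP; that allowance is the span's longer side: a step can lie beyond the nearer end of the span and within the allowance; taken as it is, the barrier at B3LYP-D3(BJ)/def2-SVP misses that at B3LYP-D3(BJ)/def2-TZVP by 1.6 kcal/mol; this step is one of the 35 steps counted.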